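Take the structures first, and ask what sits on and next to the reacting atoms: `C[C:4]1=[CH:8][CH:2]=[C:13](C2CC2)[CH2:11][CH2:10]1.Cl[C:7]#[CH:3]>>C[c:4]1[cH:8][cH:2][c:13](C2CC2)[cH:11][cH:10]1.Cl[CH:7]=[CH2:3]`. As drawn, from left to right, this step is a transfer of two hydrogens from a cyclohexadiene to an alkyne, drawn as one step. What do you see on the left? There is a six-membered carbon ring with two double bonds, and in it C11 and C10 are neighbouring ring carbons, each carrying two hydrogens as drawn. C11 is bonded to C13, which bears a cyclopropyl group. C10 is bonded to C4, which bears a methyl group. The double bonds of this diene are C4-C8 and C2-C13. And the partner? It is chloroethyne, with C7 and C3 joined by a triple bond, a chlorine on C7 and a hydrogen on C3. Which bonds are new, and which are gone? H11 passes from C11 to C3: H11-C11 is gone and H11-C3 is new. H10 passes from C10 to C7: C10-H10 is gone and H10-C7 is new. What stands on the right? One product is a benzene ring with its methyl group on C4 and its cyclopropyl group on C13, opposite each other in the ring. The other is chloroethene, with a double bond between C3 and C7; C7 carries the chlorine and the former H10, and C3 carries the former H11 beside its own hydrogen. The geometries come from B3LYP-D3(BJ)/def2-SVP and stay the same at both levels; the comparison is of electronic energies in the gas phase; reaction energies are differences between the separate, relaxed molecules of the two sides. At B3LYP-D3(BJ)/def2-SVP this step's reaction energy is -58.8 kcal/mol; at B3LYP-D3(BJ)/def2-TZVP it is -58.2 kcal/mol: the reaction energy shifts by +0.6 kcal/mol. Among the 46 steps counted for this class, shifts run from +0.6 kcal/mol to +1.4 kcal/mol in eight cases of ten, with a median of +0.9 kcal/mol; among those counted, this step lies at the lower end of that span. For a further step in this class, the estimate of the reaction energy at B3LYP-D3(BJ)/def2-TZVP is the value at B3LYP-D3(BJ)/def2-SVP plus 0.9 kcal/mol, usually to within 0.5 kcal/mol, that span's farthest reach from its median; it is the shift's spread that the margin measures: how near either level comes to the true value is another matter; the margin, 0.5 kcal/mol, is more than half of the median's 0.9 kcal/mol: the rule tells which way the reaction energy shifts rather than by how much. Worked on this step, -58.8 kcal/mol plus 0.9 kcal/mol makes -57.9 kcal/mol; the calculation at B3LYP-D3(BJ)/def2-TZVP has -58.2 kcal/mol, 0.3 kcal/mol away, inside the margin; taken over unchanged, the value at B3LYP-D3(BJ)/def2-SVP would lie 0.6 kcal/mol from the one at B3LYP-D3(BJ)/def2-TZVP.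

How often such an estimate holds was counted on some computed cases of the class; for further cases it may hold less often.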